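`[CH2:7]=[S+:9][O-:4].C[C:8]#[C:6]C(F)(F)F`

A methyl group sits on C8 and a trifluoromethyl group on C6 of the alkyne in `[CH2:7]=[S+:9][O-:4].C[C:8]#[C:6]C(F)(F)F>>C[C:8]1=[C:6](C(F)(F)F)[CH2:7][S:9][O:4]1`. Neither alkyne carbon bears hydrogen. In the other molecule, C7 is a methylene end with two hydrogens, double-bonded to S9, and S9 is joined to O4 as well.

The step drawn here, read from left to right, is a 1,3-dipolar cycloaddition of a sulfine (a thiocarbonyl oxide) to an alkyne.

What are the two molecules? The sulfine, `[CH2:7]=[S+:9][O-:4]`, is a chain of three heavy atoms, C7, S9 and O4. As drawn, S9 bears a positive formal charge and O4 a negative one, and the molecule is neutral overall. The alkyne, `C[C:8]#[C:6]C(F)(F)F`, is a chain of four carbons with a triple bond between its two inner carbons, C8 and C6, and three fluorines on the terminal carbon next to C6.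

Which atoms of the two molecules become joined? Two bonds form, and each links one end of the three-atom chain to an alkyne carbon. C7-C6 joins the methylene carbon to the carbon bearing the trifluoromethyl group, and O4-C8 joins the oxygen to the carbon bearing the methyl group. At the saddle point the reacting atoms form a ring of five atoms.

What becomes of the bonds already there? C7-S9 drops to a single bond. C6-C8, a triple bond on the left of the drawing, stands as a double bond on the right. S9-O4 is drawn as a single bond on both sides.

What is new in the product? In `C[C:8]1=[C:6](C(F)(F)F)[CH2:7][S:9][O:4]1`, a five-membered ring has closed. C8 now bears O4 in addition to its methyl group, C6 bears C7 in addition to its trifluoromethyl group, and S9 and O4 carry no formal charge.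

The geometries come from B3LYP-D3(BJ)/def2-SVP; the barriers, electronic energies in the gas phase, count from the separated molecules. This step's barrier is 17.6 kcal/mol at M06-2X/def2-TZVP and 17.6 kcal/mol at ωB97M-V/def2-TZVP: it moves by 0.0 kcal/mol. Of its class 511 steps are computed alike: for them that move has a median of -0.5 kcal/mol, and eight of ten lie between -1.1 kcal/mol and +0.2 kcal/mol: this step lies inside that span. A small median move, -0.5 kcal/mol: on a next step of this class computed alike allow for 0.7 kcal/mol around the barrier at M06-2X/def2-TZVP with the median added: so near the sum came to the barrier at ωB97M-V/def2-TZVP in eight of ten or more of these steps. For this step too the sum came within the allowance: 17.1 kcal/mol, 0.5 kcal/mol from its barrier at ωB97M-V/def2-TZVP.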